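`c1(-c2ncc(cc2)[C@H:3]2[N:5]([CH2:1]CC2)[C:7](=[O:6])[c:2]2scc[n:4]2)cccc(Cl)c1`

Look first at what sits on each end of C7-N5. On the carbon end you find the carbonyl oxygen O6 and a thiazole ring, attached through C2, the ring carbon between sulfur and N4. On the nitrogen end you find a pyrrolidine ring, in which N5 is bonded to C1, a ring methylene, and to C3, the ring carbon that bears one hydrogen and a pyridine. That pyridine carries a chlorophenyl group at its far side, with the chlorine meta to the link between the rings. Here is the whole molecule: `c1(-c2ncc(cc2)[C@H:3]2[N:5]([CH2:1]CC2)[C:7](=[O:6])[c:2]2scc[n:4]2)cccc(Cl)c1`. What happens at C7-N5? The motion is a rotation around the carbon-nitrogen bond of a tertiary amide. The drawing gives you the bonds and leaves the path open, and the calculation supplies the path. The origin of both geometries and energies is a neural network potential, OrbMol v2. Which neighbour of N5 faces O6 at each end? In the starting form C3 stands on the side of O6, and in the final form C1 does. And where do those neighbours stand halfway? At the top of the barrier C3 and C1 straddle the carbonyl plane and lean toward O6. How far does each torsion travel? The torsion angle O6-C7-N5-C3 moves from about 0° in the starting form to -61° at the top of the barrier and to about 175° in the final form. The torsion O6-C7-N5-C1 reads 57° at the top of the barrier, against about 160° in the starting form and about -5° in the final form. What becomes of the bond that carries the motion? C7-N5 goes from 1.35 Å through 1.43 Å at the top of the barrier to 1.35 Å. Does N5 keep its shape? The angle sum at N5 is 358° in the starting form, about 330° at the top of the barrier and 360° in the final form. Does the thiazole ring stay still? C7-C2 turns as well on the way. The departure from flat about C7-C2 reads about 5° at the top of the barrier, against about 15° in the starting form and about 70° in the final form. And the link that holds that ring to C7? C7-C2 runs from 1.50 Å in the starting form to 1.48 Å at the top of the barrier and to 1.51 Å in the final form. Now keep in mind where the figures come from. The potential approximates ωB97M-V in def2-TZVPD. What does the whole journey cost you? Barriers count from the starting minimum, in gas-phase electronic energy, if nothing else is said. You must climb to a saddle point 15.8 kcal/mol above the start in electronic energy. The path started from one starting conformer. Take 15.7 kcal/mol as the free energy of activation at 298 K (low modes after Grimme). Where does the journey end? The end lies 3.4 kcal/mol above the start in electronic energy. The free energy of the step at 298 K comes to 3.4 kcal/mol. Count 12.4 kcal/mol in electronic energy for the reverse step. Only one of the two paths over the top was computed.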